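Which groups sit on or next to the reacting atoms, as drawn? The step is `C[CH:3]=[N+:4]=[N-:2].COC[CH:1]=[S:6]>>COC[C@H:1]1[N:2]=[N:4][C@H:3](C)[S:6]1`.

The step drawn here, read from left to right, is a 1,3-dipolar cycloaddition of a diazo compound to a thiocarbonyl group.

What does each molecule bring? In the diazo compound, C3 carries a methyl group and one hydrogen. It is bonded to N4, the central nitrogen, which has the formal positive charge; N2, the terminal nitrogen, has the formal negative charge. In the thiocarbonyl partner, C1 carries one hydrogen and a methoxymethyl group, and it is double-bonded to S6.

What stands on the product side? There is one molecule, with a ring of five atoms in the sequence C1, N2, N4, C3, S6. Both ring carbons are drawn as stereocentres, and neither nitrogen has a formal charge.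

Which bonds are new, and which are gone? Two bonds form: C3-S6 and N2-C1. C3-N4 drops to a single bond, and S6-C1 drops to a single bond. No link between two atoms is lost.

Each reaction energy is taken between the separate, relaxed molecules of the two sides; both levels are run on one set of geometries, from B3LYP-D3(BJ)/def2-SVP; electronic energies in the gas phase are used throughout. For this step the calculation gives a reaction energy of -36.8 kcal/mol at B3LYP-D3(BJ)/def2-SVP and of -33.9 kcal/mol at B3LYP-D3(BJ)/def2-TZVP, a shift of +2.9 kcal/mol. Within the class, over 71 counted steps, the median shift is +3.5 kcal/mol and eight of ten fall between +2.7 kcal/mol and +4.6 kcal/mol; this step, one of those counted, lies inside that span. With a further step of this class in hand, the reaction energy at B3LYP-D3(BJ)/def2-TZVP is estimated as the one at B3LYP-D3(BJ)/def2-SVP plus 3.5 kcal/mol, usually to within 1.1 kcal/mol (how far that span reaches from its median); that margin is on the change of level alone. For this step the rule yields -36.8 kcal/mol plus 3.5 kcal/mol, that is -33.3 kcal/mol; the calculation at B3LYP-D3(BJ)/def2-TZVP has -33.9 kcal/mol, a gap of 0.6 kcal/mol, inside the margin.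

How often such an estimate holds was counted on some computed cases of the class; for further cases it may hold less often.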